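What did the forecaster think on seeing `[H]/N=[C:7](\C)[O:9]/[C:6](N)=[CH:5]\C` beside `[H]/N=[C:7](\C)[C@@H:5](C)[C:6](N)=[O:9]`? The forecaster pictured a shift of one carbon from oxygen to carbon inside a ring of four atoms. It reasoned that a shift of this shape would normally be costly.

What do the drawn structures say by themselves? In the reactant C7 carries an imine nitrogen, a methyl group and O9. O9 is bonded to C6, which bears an amino group and a double bond to C5. In the product C7 sits on C5, and C6 has a double bond to O9. Between the two pictures C7-O9 breaks and C5-C7 forms. C5-C6 drops to a single bond, and C6-O9 rises to a double bond. The reacting atoms C5, C6, O9 and C7 make up the ring of four.

What would make the shift cheaper, in the forecaster's view? The forecaster reasoned that the amino group on C6 would give C5 the character of a nucleophile. It reasoned that C7 would act as an electrophile, and that O9 would take up the electron pair of the breaking bond. The forecaster expected negative charge on O9 and positive character around C7 at the transition state. The forecaster concluded that this polarisation would bring the barrier under that of an unactivated shift of the same kind.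

Where would the transition state stand between the two sides? The forecaster thought the product should be the more stable side, and it reasoned that this alone would pull the transition state toward the reactant. It argued that the ring of four would force the two partial bonds to like lengths, so the transition state should be central. The forecaster expected the forming bond to be somewhat the longer of the two.

What does the geometry of the saddle point look like? The calculation gives 1.73 Å for C7-O9 and 2.15 Å for C5-C7 at the transition state.

How is the electron density shared out there? A word on the quantities: the charges are IAO charges and the bond orders are of Wiberg's kind, in the IAO basis, at B3LYP-D3(BJ)/def2-SVP on the data set's geometries. The calculation gives a bond order of 0.52 for C7-O9 at the transition state and a bond order of 0.36 for C5-C7. The two other bonds of the ring show a bond order of 1.19 for C5-C6 and a bond order of 1.25 for C6-O9. On how far each has come: C7-O9 has made 51% of its change in bond order, and C5-C7 has made 36% of its change in bond order. On average the two forming and breaking bonds stand at 44% of their change in bond order. The charges come out as 0.34 e on C7, -0.34 e on C5 and -0.44 e on O9.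

How high is the climb? On the convention: energies are given in electronic energy at B3LYP-D3/TZVP in the gas phase, unless something else is named, and a barrier is counted from the reactant as the data set optimised it on its own. The saddle point and the energies, at B3LYP-D3/TZVP, come from the RGD1 data set, which assigned the saddle point to this reaction with a trained classifier and reports no path followed from it at a DFT level; ours, on the data set's geometries, are the bond orders and charges, at B3LYP-D3(BJ)/def2-SVP. The data set lists this step in the opposite direction: the side told here as the reactant is the one that it lists as the product, and the barrier told here is counted from the data set's own energies of the saddle point and of that side. The calculation gives a 54.6 kcal/mol barrier in electronic energy at B3LYP-D3/TZVP in the gas phase (above the reactant as the data set optimised it on its own). For the two sides it gives a reaction energy of -25.6 kcal/mol in electronic energy at B3LYP-D3/TZVP in the gas phase (between the molecules of the two sides, each as the data set optimised it on its own). The way back has a reverse barrier of 80.2 kcal/mol in electronic energy at B3LYP-D3/TZVP in the gas phase (above the product as the data set optimised it on its own).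

What became of each item? On the position of the transition state: the blind forecast that the transition state would be central holds: the transition state is central. On the forming bond: the blind forecast of 2.15 Å for C5-C7 at the transition state is exactly the calculated value and counts as a hit. On the breaking bond: the forecast of 1.95 Å for C7-O9 is 0.22 Å longer than the calculated value. On the barrier: the blind forecast of 33.0 kcal/mol for the barrier in electronic energy at B3LYP-D3/TZVP in the gas phase (above the reactant as the data set optimised it on its own) lies 21.6 kcal/mol under the calculated value.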